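`FC(F)(F)[C:9]([CH:4]=[CH2:6])=[O:2].C1C[CH:1]=[CH:8]1>>FC(F)(F)[C:9]1=[CH:4][CH2:6][C@@H:8]2CC[C@@H:1]2[O:2]1`

`[CH2:6]=[CH:4][CH:9]=[O:2].C1C[CH:1]=[CH:8]1>>C1C[C@@H:1]2[O:2][CH:9]=[CH:4][CH2:6][C@H:8]12`

Taken from left to right as drawn, each of the two reactions is a hetero-Diels-Alder reaction of a heterodiene with an alkene.

Common to both members: the left-hand side is two molecules, cyclobutene with its double bond between C8 and C1, plus a heterodiene, the chain O2, C9, C4, C6 with double bonds at C9-O2 and C6-C4. The right-hand side is one molecule: a six-membered ring of O2, C9, C4, C6, C8 and C1, fused along C8-C1 to the four-membered ring of the old cyclobutene.

Bond bookkeeping, once for both. Two bonds form, C6-C8 and O2-C1. C9-O2, C6-C4 and C8-C1 each drop to a single bond, so the three double bonds of the left-hand side are gone. C4-C9 rises to a double bond, the one double bond in the new ring.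

The one change between members: the trifluoroacetyl member has a trifluoromethyl group on C9, the formyl member a hydrogen. Seen from C4, that makes the whole acyl group on it trifluoroacetyl or formyl. On the left-hand side the trifluoromethyl group stands on the carbonyl carbon C9; on the right-hand side it stands on that same atom, now a ring carbon between O2 and C4. Either way it sits on an atom whose bonds change, next to O2 and C4, and further off from C6, C8 and C1.

Lower means further towards the negative; at 1.0 kcal/mol or less apart, two reaction energies are too close to call; only the kind of energy changes; level and medium stay B3LYP-D3(BJ)/def2-SVP and the gas phase; a reaction energy is, for both members, the difference between the separate, relaxed molecules of the two sides, left-hand side subtracted from right-hand side; reactants and products keep the structures optimised at B3LYP-D3(BJ)/def2-SVP, where their harmonic frequencies are computed as well; each free energy is that of ideal gases at 1 atm and 298.15 K; where two molecules become one, the free motion of two is traded for vibration in one, and the entropy so lost puts the reaction energy in free energy above the electronic one.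

In electronic energy the trifluoroacetyl member shows a reaction energy of -41.2 kcal/mol, the formyl member one of -37.0 kcal/mol; the difference comes to 4.2 kcal/mol, and the lower value belongs to the trifluoroacetyl member.

The reaction energies in free energy are -22.3 kcal/mol (the trifluoroacetyl member) and -18.2 kcal/mol (the formyl member): the trifluoroacetyl member is lower in reaction energy by 4.1 kcal/mol.

Run the formyl member's reaction forwards and the trifluoroacetyl member's backwards, on paper: the energy of that exchange is the formyl member's reaction energy less the trifluoroacetyl member's.

Between electronic energy and free energy the shifts in reaction energy are +18.9 kcal/mol for the trifluoroacetyl member, +18.8 kcal/mol for the formyl member; the difference was +4.2 kcal/mol and becomes +4.1 kcal/mol: a change of 0.1 kcal/mol.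

Within the class (112 counted pairs from 141 reactions), signs aside, the median is 19.0 kcal/mol for a reaction energy's shift and 0.2 kcal/mol for a difference's change, and 0.4 kcal/mol bounds the change in eight pairs out of ten; a lower member is named in electronic energy in 76 pairs; in free energy that member stays lower in 69, gives way in none, and the call is too close in 7; this pair was itself counted for the class.

Looking ahead to the next pair of this class, take the difference in free energy to be its value in electronic energy: within 0.4 kcal/mol of that value eight times out of ten; in 69 of the 76 ranked pairs the lower member stays the same; a difference changes by 0.2 kcal/mol in the median, a reaction energy on its own shifts by 19.0 kcal/mol: at least twice as much; whether the harmonic treatment is right in itself, these counts do not say.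

Carried over unchanged, this pair's difference would be off by 0.1 kcal/mol, within the 0.4 kcal/mol allowed; the ranking is the same both times: the trifluoroacetyl member lies lower in electronic energy and in free energy.

How often such an estimate holds was counted on some computed cases of the class; for further cases it may hold less often.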